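The one bond that has to be made in `c1ccc([C:8](=[O:4])[N-:2][N+:6]#[C:3]c2ccoc2)cc1>>c1ccc(-[c:8]2[o:4][c:3](-c3ccoc3)[n:6][n:2]2)cc1` is C3-O4, and the drawing marks none as broken outright. Other bonds of the chain change as well: C8-O4 drops to a single bond, N2-C8 rises to a double bond, and C3-N6, triple on the left, is double on the right. As drawn, from left to right, this step is a ring closure of an N-acyl nitrile imine to a 1,3,4-oxadiazole.

What stands on the reacting atoms? C8 carries a phenyl ring and C3 carries a furan ring, while N2 bears the formal negative charge and N6 the formal positive one. The chain runs from C3 through N6 and N2 to C8 and O4. The product on the right is a five-membered ring.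

What has to be known about the saddle point? How close have C3 and O4 come there? How far has each of the changing bonds moved? Does charge pass between the two ends of the new bond? How high is the climb, and where does the step end? None of this can be read off the drawing, and each question needs its own number.

Start with the geometry. The optimised structure has a C3-O4 distance of 2.31 Å at the transition state, set beside a C3-O4 distance of 1.36 Å at the product end of the path.

A distance leaves open what the electrons have done. The bond orders are of Wiberg's kind, in the IAO basis and the charges are IAO charges, at B3LYP-D3(BJ)/def2-SVP. The computed structure has C3-O4 with a bond order of 0.21 at the transition state, and C3-O4 has covered 16% of the way to its product bond order. The neighbouring bonds stand at C8-O4 with a bond order of 1.60, N2-C8 with a bond order of 1.20 and C3-N6 with a bond order of 2.18.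

Now the charge on the two atoms that are joining. The carbon atom has C3 with a charge of 0.10 e at the reactant end of the path, then C3 with a charge of 0.17 e at the transition state. The oxygen atom has O4 with a charge of -0.49 e at the reactant end of the path, then O4 with a charge of -0.47 e at the transition state.

Where on the path does all this lie? The saddle point is early.

Now the height of the climb. Unless something else is named, an energy here is an electronic energy at ωB97M-V/def2-TZVP on geometries from B3LYP-D3(BJ)/def2-SVP in the gas phase, and a barrier is counted from the reactant at its lowest located minimum. How firm is one height, given that functional and basis set are choices? With the saddle point and the minima on both sides kept as optimised at B3LYP-D3(BJ)/def2-SVP, the barrier in electronic energy above the reactant at its lowest located minimum in the gas phase comes to 6.6 kcal/mol at B3LYP-D3(BJ)/def2-SVP, 4.4 kcal/mol at B3LYP-D3(BJ)/6-31G(d), 6.1 kcal/mol at PBE0-D3(BJ)/def2-TZVP, 7.0 kcal/mol at ωB97X-D/def2-SVP and 4.5 kcal/mol at ωB97M-V/def2-TZVP. Does a continuum medium move it? Going from the gas phase to the SMD (solvation model based on density) continuum model of acetonitrile at B3LYP-D3(BJ)/def2-SVP, in electronic energy, moves the barrier, counted from the reactant at its lowest located minimum, by 0.7 kcal/mol, which counts as about the same.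

Where does the step end? The calculation gives a reaction energy of -41.5 kcal/mol in electronic energy between the separate, relaxed molecules of the two sides at ωB97M-V/def2-TZVP//B3LYP-D3(BJ)/def2-SVP in the gas phase.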